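Here is the step, and you can start with what sits on its reacting atoms: `FC(F)(F)c1ccc([C:3]#[CH:7])cc1.Cl[B:8](Cl)[Cl:5]>>FC(F)(F)c1ccc(/[C:3](=[CH:7]/[Cl:5])[B:8](Cl)Cl)cc1`. As drawn, from left to right, this step is a haloboration of an alkyne, boron and the halogen adding to one side over four centres.

Take the alkyne partner. What sits on C3? A benzene ring. What sits on C7? One hydrogen, and C3-C7 is drawn as a triple bond. The benzene ring has six carbons, and the carbon opposite the alkyne carries a trifluoromethyl group. And the second molecule? It is boron trichloride: B8 bears three chlorines, one of them labelled Cl5, and it has no other neighbour. No atom on either side carries a formal charge.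

Now read the right-hand side. What do you find there? One molecule, holding every atom of the two on the left: an alkene with boron on one carbon and chlorine on the other. C3 bears the benzene ring and B8, and B8 holds two chlorines. C7 bears its hydrogen and Cl5. Count the neighbours of boron on each side: three on the left, all chlorines; three on the right, two chlorines and C3. Which bonds are new? C3-B8 forms and C7-Cl5 forms, two new bonds. Which bond is gone? B8-Cl5 breaks. C3-C7 is drawn as a double bond on this side. How do the groups lie across it? As drawn, the benzene ring on C3 and Cl5 on C7 stand trans, and B8 and Cl5 stand cis.

By reaction energy is meant the difference between the separate, relaxed molecules of the two sides; the energies are electronic, in the gas phase; the geometries come from B3LYP-D3(BJ)/def2-SVP and stay the same at both levels. This step's reaction energy reads -18.0 kcal/mol at B3LYP-D3(BJ)/def2-SVP and -14.9 kcal/mol at B3LYP-D3(BJ)/def2-TZVP, a shift of +3.1 kcal/mol. In this class, with 62 steps counted, shifts run from +2.4 kcal/mol to +4.0 kcal/mol in eight cases of ten, with a median of +3.1 kcal/mol; among those counted, this step lies inside that span. As to a further step of the class, the class's rule gives that step's reaction energy at B3LYP-D3(BJ)/def2-TZVP as the one at B3LYP-D3(BJ)/def2-SVP plus 3.1 kcal/mol, allowing 0.9 kcal/mol, that span's farthest reach from its median; such a margin covers the move from one level to the other and says nothing of the error left at the second. On this step -18.0 kcal/mol plus 3.1 kcal/mol gives -14.9 kcal/mol, which is the value computed at B3LYP-D3(BJ)/def2-TZVP to the tenth.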